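In `C=[C:2](N)[C:9](=C)C` the atom C2 carries an amino group and a methylene end, and C9 carries a methyl group and a methylene end; a single bond joins C2 to C9. In `C[OH:8]` the atom O8 bears a methyl group and H8. The step as drawn is `C[OH:8].C=[C:2](N)[C:9](=C)C>>C=[C:2](N)[O:8]C.C=[CH:9]C`. H8-C9 and O8-C2 form, O8-H8 and C2-C9 break, and the reacting atoms make a ring of four atoms at the transition state. C2 keeps its amino group and its methylene end and gains O8 with its methyl group. C9 keeps its methyl group and its methylene end and gains H8.

The forecaster argued that no favourable pericyclic orbital pattern would be available. It reasoned that one transition state would have to break a strong carbon-carbon bond and a strong oxygen-hydrogen bond. The forecaster judged that the amino group on C2 would give only limited help with that cleavage. The barrier was thought to depend on the balance of these two factors. The forecaster reasoned that negative or radical character at C9 would be poorly stabilized. It also reasoned that O8 would be a weak nucleophile toward C2. The forecaster expected O8-H8 to stretch and H8 to approach C9 first, with O8 closing on C2 only afterwards. The path would then run in two stages, proton motion first and heavy-atom reorganization second. The transition state should lie late, with C2-C9 largely broken and O8-C2 substantially formed.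

The level is B3LYP-D3(BJ)/def2-SVP in the gas phase and the energies are given in electronic energy, unless something else is named; a barrier is counted from the complex of the two partners. By bond order is meant the Wiberg bond order in the IAO basis, by charge the IAO charge.

Where does the transition state lie? The transition state comes at 45% of the stretch of the path in which the bonds change. The four atoms to watch there are H8, O8, C2 and C9. 45% into the stretch of the path in which the bonds change, the electronic energy at B3LYP-D3(BJ)/def2-SVP in the gas phase stands at 91.6 kcal/mol above the complex of the two partners; H8-C9 is 1.44 Å long (bond order 0.34), O8-C2 is 1.89 Å long (0.42), O8-H8 is 1.15 Å long (0.47), C2-C9 is 2.09 Å long (0.37). The calculation assigns this saddle point a barrier of 99.1 kcal/mol in electronic energy above the complex of the two partners at ωB97M-V/def2-TZVP//B3LYP-D3(BJ)/def2-SVP in the gas phase. The path's own energies assign it a barrier of 91.6 kcal/mol in electronic energy above the complex of the two partners at B3LYP-D3(BJ)/def2-SVP in the gas phase. The blind forecast of 58.0 kcal/mol for the barrier in electronic energy above the complex of the two partners at B3LYP-D3(BJ)/def2-SVP in the gas phase came out 33.6 kcal/mol too low. Now the position of the saddle point. The blind forecast that the transition state would be late does not hold: the four forming and breaking bonds have made 47% of their change in bond order at the transition state, on average: by that measure (under 40% early, over 60% late) it is central; where it lies on the way, in per cent of the stretch, is another measure.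

Do the bonds change together or one after the other? O8-H8 is half changed at 47% of the stretch of the path in which the bonds change, and O8-C2 is half changed at 50% of that stretch. H8-C9 is half changed at 48% of that stretch, and C2-C9 is half changed at 38% of that stretch. As for O8-H8 and O8-C2, the blind forecast that O8-H8 would change before O8-C2 along the path stays open: the calculation does not settle it. The forecast that the path would run in two stages does not hold: the path has a single stage.

Then the bonds to look at are H8-C9 and C2-C9. 98% into the stretch of the path in which the bonds change, the electronic energy at B3LYP-D3(BJ)/def2-SVP in the gas phase stands at 31.6 kcal/mol above the complex of the two partners; H8-C9 is 1.08 Å long (bond order 0.88), O8-C2 is 1.46 Å long (0.92), O8-H8 is 1.75 Å long (0.04), C2-C9 is 2.56 Å long (0.03). At 98% of that stretch the path is not yet at its end: the energy there lies 25.2 kcal/mol above the minimum at the product end of the path. The calculation gives a reaction energy in electronic energy between the minima at the two ends of the path at B3LYP-D3(BJ)/def2-SVP in the gas phase that comes to 6.4 kcal/mol.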